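Of the two new bonds in this step, which one gets going first? I begin with the drawing: `FC(F)(F)OC[C:1]#[CH:2].C[BH:6]C>>C[B:6](C)[C:1](COC(F)(F)F)=[CH2:2]`. The step drawn here, read from left to right, is a hydroboration of an alkyne by a free monomeric borane, boron and hydrogen adding to one side over four centres. Partner A is `[CH:2]#[C:1]COC(F)(F)F`, which bears C1 and C2, and partner B is `C[BH:6]C`, which bears B6 and H6.

I read the atoms one by one. C1 bears a methylene group, tied through an oxygen to the trifluoromethyl group. C2 bears its single hydrogen. B6 bears two methyl groups and H6. C1 and C2 share a triple bond on the left and a double bond on the right. The drawing fixes the bond changes for me. C1-B6 forms. C2-H6 forms. B6-H6 breaks. Boron lands on the substituted carbon, hydrogen on the terminal one.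

I have open questions now. How far apart are these atoms at the saddle point? How far has each bond come? Which partner gives electrons? What does bending each partner cost?

Distances come next. The optimised saddle point has lengths of 1.87 Å for C1-B6 and 1.97 Å for C2-H6 and 1.24 Å for B6-H6 at the transition state. The bond that breaks begins as B6-H6 at 1.21 Å at the reactant end of the path. The two new bonds end as C1-B6 at 1.57 Å at the product end of the path and C2-H6 at 1.09 Å.

Now I need bond orders. Bond orders are Wiberg bond orders in the IAO basis and charges are IAO charges, at B3LYP-D3(BJ)/def2-SVP. Which of the two new bonds has come further? C1-B6 is further along than C2-H6 at the transition state, because the bond order of C2-H6 at the transition state, 0.08, is smaller than that of C1-B6, 0.44. C1-B6 stands at 41% of its change in bond order at the transition state, and C2-H6 stands at 8% of its change in bond order. And the bond that breaks? B6-H6 stands at 15% of its change in bond order.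

I commit to the sequence next. Along the path C1-B6 changes before C2-H6. Along the path the bonds change in one stage. Where does this point lie between the two ends? On average the three forming and breaking bonds stand at 22% of their change in bond order at the transition state, and this is an early transition state.

What motion carries the system across? The calculation finds a single imaginary frequency of 197i cm-1. C2-H6 makes up 64% of the stretching of the three forming and breaking bonds in the imaginary mode, and C1-B6 makes up 35% of the stretching of the three forming and breaking bonds in the imaginary mode.

Which partner gives electrons? Partner A has given up 0.23 e of charge at the transition state, and partner B has taken up 0.23 e of charge at the transition state.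

Now I turn to energies. Energies are given in electronic energy at ωB97M-V/def2-TZVP//B3LYP-D3(BJ)/def2-SVP in the gas phase and a barrier is counted from the complex of the two partners, unless something else is named. What does it cost to bend each partner into shape? The electronic distortion energy of partner A at B3LYP-D3(BJ)/def2-SVP in the gas phase, 3.8 kcal/mol, is smaller than that of partner B, 15.3 kcal/mol. The contact between them comes to an electronic interaction energy of -18.9 kcal/mol between the two distorted partners at the transition state at B3LYP-D3(BJ)/def2-SVP in the gas phase.

How high is the climb? This step has a 5.4 kcal/mol barrier in electronic energy above the complex of the two partners at ωB97M-V/def2-TZVP//B3LYP-D3(BJ)/def2-SVP in the gas phase. Where does the step end? It closes with a reaction energy that comes to -49.2 kcal/mol in electronic energy between the minima at the two ends of the path at ωB97M-V/def2-TZVP//B3LYP-D3(BJ)/def2-SVP in the gas phase.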